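The question is what happens, bond by bond, along the path of `CC(=O)O[C@@H:5]1[C:3](=O)[CH:9]=[C:2]1c1ccccc1>>CC(=O)O/[CH:5]=[C:2](\c1ccccc1)[CH:9]=[C:3]=O`, and how high its barrier stands.

One bond has to break and none has to form: C3-C5 breaks. Three further bonds change in order, with no bond made or lost among them: C3-C9 rises to a double bond, C2-C5 rises to a double bond, and C9-C2 drops to a single bond.

The reactant holds a four-membered ring with a carbonyl group in it. Around that ring the atoms run C5, C3, C9, C2 and back to C5. C3 carries the carbonyl oxygen of the ring. C5 carries a hydrogen and the acetate oxygen, C2 carries the phenyl ring, and C9 carries a hydrogen and is doubly bonded to C2. In the drawn product the ring is gone: C5 and C2 share a double bond, C9 is joined to C2 by a single bond, and C3 stands doubly bonded to both C9 and its oxygen. The acetate oxygen stays on C5 and the phenyl ring stays on C2.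

As drawn, from left to right, this step is an electrocyclic ring opening of a cyclobutenone to a vinylketene.

For the numbers that come now, the level is B3LYP-D3(BJ)/def2-SVP in the gas phase and the energies are given in electronic energy, unless something else is named; a barrier is counted from the minimum at the reactant end of the path. Throughout, by bond order is meant the Wiberg bond order in the IAO basis.

In how many stages do the four bonds change? Along the path the bonds change in one stage. At what point of the stretch has C3-C5 come through the midpoint of its change? C3-C5 is half changed at 57% of the stretch of the path in which the bonds change. And where does the transition state lie? The transition state comes at 61% of that stretch, and judged by how far the bond changes have come, the transition state is central.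

At the transition state the bond to look at is C3-C5: at 61% of the stretch of the path in which the bonds change the electronic energy at B3LYP-D3(BJ)/def2-SVP in the gas phase is 23.6 kcal/mol above the minimum at the reactant end of the path, with C3-C5 at 2.10 Å (bond order 0.40). How high is the barrier? The climb comes out as a barrier of 23.6 kcal/mol in electronic energy above the minimum at the reactant end of the path at B3LYP-D3(BJ)/def2-SVP in the gas phase. Beside it stands a barrier of 26.9 kcal/mol in electronic energy above the minimum at the reactant end of the path at ωB97M-V/def2-TZVP//B3LYP-D3(BJ)/def2-SVP in the gas phase.

Then C3-C5 once more: at 100% of the stretch of the path in which the bonds change the electronic energy at B3LYP-D3(BJ)/def2-SVP in the gas phase is 13.0 kcal/mol above the minimum at the reactant end of the path, with C3-C5 at 2.49 Å (bond order 0.09). The point at 100% of that stretch is not the path's end: its energy stands 10.9 kcal/mol above the minimum at the product end of the path. The calculation gives a 2.1 kcal/mol reaction energy in electronic energy between the minima at the two ends of the path at B3LYP-D3(BJ)/def2-SVP in the gas phase.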